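`O[C:2](O)=[O:7].C/[CH:8]=[C:6](/C)N`

The bonds to be made and changed all lie among the labelled atoms C2, O7, C6 and C8 in this reaction: `O[C:2](O)=[O:7].C/[CH:8]=[C:6](/C)N>>C[C@H:8]1[O:7][C:2](O)(O)[C@@:6]1(C)N`. The steps of one class all share one pattern of changing bonds between the same elements; in this step a carbon-carbon bond forms, a carbon-oxygen bond forms, a carbon-carbon double bond becomes a single bond and a carbon-oxygen double bond becomes a single bond; the members are steps that start from two molecules, taken from a public data set and computed anew. Membership goes by the changing bonds and by which of them share an atom, not by what else the molecules bear; the largest member has 10 non-hydrogen atoms.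

C6-C2 and C8-O7 are the two bonds that form. No bond breaks outright: C6-C8 drops to a single bond, and C2-O7 drops to a single bond. One molecule is carbonic acid, whose lone carbon, C2, carries two hydroxyl groups and the double bond to O7. The other is an alkene with an amino group on it. C6 and C8 share its double bond, C6 carries a methyl group and the amino group, and C8 carries a methyl group and one hydrogen. C6 attacks C2 while O7 bonds to C8, and at the saddle point the reacting atoms form a ring of four atoms. The product is an oxetane, a drawn four-membered ring of C2, O7, C8 and C6. In it, C2 bears O7 and C6 through single bonds beside its two hydroxyl groups, O7 bridges C2 and C8, and C6 and C8 are both stereocentres as drawn.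

The two barriers told here count from the separated molecules; in this class two molecules meet at the saddle point; all at B3LYP-D3(BJ)/def2-SVP in the gas phase, the geometries and harmonic frequencies too. The zero-point energy is the vibrational energy left at absolute zero; the saddle point's share less the starting point's is added to the electronic barrier. For this step the calculation gives 63.0 kcal/mol in electronic energy and 62.5 kcal/mol with zero-point energy: its correction is -0.5 kcal/mol. 181 steps counted for the class: a median correction of +1.0 kcal/mol, four in five between +0.1 kcal/mol and +2.0 kcal/mol; this step's correction lies under that range. For a further step of the class: its electronic barrier plus 1.0 kcal/mol, margin 1.0 kcal/mol: enough in at least four of five counted steps. This step's own sum, 64.0 kcal/mol, misses the computed 62.5 kcal/mol by 1.5 kcal/mol: outside the margin.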